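`CO[C:4]1=[C:6](C)[CH2:9][S:5](=O)(=O)[CH2:7]1>>CO[C:4]([C:6](C)=[CH2:9])=[CH2:7].O=[S:5]=O`

`CCC(=O)[C:4]1=[C:6](C)[CH2:9][S:5](=O)(=O)[CH2:7]1>>CCC(=O)[C:4]([C:6](C)=[CH2:9])=[CH2:7].O=[S:5]=O`

As drawn, from left to right, either reaction is a cheletropic loss of sulfur dioxide from a 3-sulfolene to a diene.

The ring is common to the methoxy member and the propanoyl member: each starts from a five-membered ring of one sulfur and four carbons. S5 carries its two oxygens and is bonded to the methylene carbons C7 and C9. C7 is joined to C4, C9 is joined to C6, and C4 and C6 share the ring's double bond. C6 carries a methyl group in both members. The bond changes are common to both as well: C9-S5 and C7-S5 break, and no bond forms between atoms that were unconnected. In the drawing, C9-C6 rises to a double bond, C4-C7 rises to a double bond, and C6-C4 drops to a single bond. The one difference is the group on C4: a methoxy group, bonded through its oxygen, in the methoxy member, and a propanoyl group, bonded through its carbonyl carbon, in the propanoyl member. C4 has no bond to sulfur; it stands next to C7, whose bond to S5 breaks, and its own bonds to C6 and C7 change order. The products are sulfur dioxide and an open-chain diene that keeps the methyl group on C6 and the varied group on C4, with methylene ends at C7 and C9.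

Which barrier is the lower is said only for gaps over 1.0 kcal/mol; a barrier means, for both members, the height above the reactant at its lowest located minimum; the barriers are told in electronic energy, in the gas phase; the energies at both levels rest on the geometries optimised at B3LYP-D3(BJ)/def2-SVP.

At B3LYP-D3(BJ)/def2-SVP the calculation gives 17.9 kcal/mol for the methoxy member and 21.1 kcal/mol for the propanoyl member: the methoxy member has the lower one, by 3.2 kcal/mol.

At B3LYP-D3(BJ)/def2-TZVP one finds a barrier of 23.3 kcal/mol for the methoxy member and of 26.7 kcal/mol for the propanoyl member: the two lie 3.4 kcal/mol apart, and the methoxy member has the lower barrier.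

Between B3LYP-D3(BJ)/def2-SVP and B3LYP-D3(BJ)/def2-TZVP the two barriers move by +5.4 kcal/mol (the methoxy member) and +5.6 kcal/mol (the propanoyl member); the gap, the propanoyl member's barrier less the methoxy member's, goes from +3.2 kcal/mol to +3.4 kcal/mol: a move of 0.2 kcal/mol.

With 397 pairs of 293 reactions of this class counted, 5.1 kcal/mol is the median size of a barrier's move and 0.5 kcal/mol that of a gap's; eight of ten gaps move by 1.2 kcal/mol or less; of the 225 pairs whose gap is called at B3LYP-D3(BJ)/def2-SVP, the order is kept at B3LYP-D3(BJ)/def2-TZVP by 183, turned round by none and too close to call for 42; this pair is among those counted.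

When a further pair of the class is taken up, the estimate of the gap at B3LYP-D3(BJ)/def2-TZVP is the gap at B3LYP-D3(BJ)/def2-SVP, to within 1.2 kcal/mol in eight cases of ten; the barriers themselves move at least twice as far: 5.1 kcal/mol in the median against 0.5 kcal/mol; the 1.2 kcal/mol comes from the spread of the gaps' moves and holds nothing of the error of either level.

This pair's own move of the gap, 0.2 kcal/mol, lies within the 1.2 kcal/mol of eight in ten; and the order stands: the lower barrier is the methoxy member's at B3LYP-D3(BJ)/def2-SVP and at B3LYP-D3(BJ)/def2-TZVP.

How often such an estimate holds was counted on some computed cases of the class; for further cases it may hold less often.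

On the same geometries the more reliable ωB97M-V/def2-TZVP gives barriers of 31.4 kcal/mol for the methoxy member and 35.0 kcal/mol for the propanoyl member.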